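Which bonds change in the step `C[C@H:8]1[C:6](=O)[CH:9]=[C:2]1C1CCC1>>C/[CH:8]=[C:2](\C1CCC1)[CH:9]=[C:6]=O`, and where does its computed barrier stand within its class?

C6-C8 has to break, and no bond forms between atoms that were apart. The step drawn here, read from left to right, is an electrocyclic ring opening of a cyclobutenone to a vinylketene.

The reactant holds a four-membered ring of C2, C6, C8 and C9, with a double bond between C2 and C9 and a ketone carbonyl at C6. C8 is bonded to C2 and C6, carries a methyl group and one hydrogen, and is drawn with a defined configuration. C2 carries a cyclobutyl group, and C9 carries one hydrogen. The product is an open chain running from C8 through C2 and C9 to C6. C2-C8 rises to a double bond, C9-C2 drops to a single bond, and C6-C9 rises to a double bond. C6 stands in the product between two double bonds, one to C9 and one to its oxygen, as the ketene carbon. The double bond between C8 and C2 is drawn with the methyl group cis to the cyclobutyl group.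

Each barrier stands above the reactant at its lowest located minimum; the geometries are those optimised in the gas phase, and a solvent model enters by single-point energies on them; barriers are told in electronic energy, at B3LYP-D3(BJ)/def2-SVP. This step's barrier stands at 25.8 kcal/mol in the gas phase and at 27.5 kcal/mol in a conductor-like polarizable continuum model of acetonitrile; the shift with the change of medium is +1.7 kcal/mol. Looking at all 919 counted steps of this class, the shifts centre on a median of +1.4 kcal/mol, with eight of ten inside +0.4 kcal/mol to +2.1 kcal/mol; this step is one of the counted; it lies within that span. Should a further step of the class come up, to get the barrier in the conductor-like model of acetonitrile, add 1.4 kcal/mol to the one in the gas phase, the margin being 1.0 kcal/mol, the span's greatest distance from the median; no error of a continuum model is in that margin, only the spread of the shift; with 1.0 kcal/mol of margin on 1.4 kcal/mol, eight cases of ten share the sign of the shift, while its size runs from +0.4 kcal/mol to +2.1 kcal/mol. Worked through for this step, 25.8 kcal/mol plus 1.4 kcal/mol equals 27.2 kcal/mol, while the conductor-like model of acetonitrile gives 27.5 kcal/mol, a distance of 0.3 kcal/mol, inside the margin; had nothing been added, 1.7 kcal/mol would lie between the two.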